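The reactant `C[C:6](=[CH:9]/N)/[C:7](C)=[CH:1]/N` is an open chain of four reacting carbons, C9, C6, C7 and C1. Each terminal carbon, C9 and C1, carries an amino group and one hydrogen. Each inner carbon, C6 and C7, carries a methyl group. The product `C[C:6]1=[C:7](C)[CH:1](N)[CH:9]1N` holds the same four carbons in a four-membered ring, with the amino groups on neighbouring saturated carbons and the methyl groups on the ring's double bond. The drawn structures show what has to happen. C1-C9 forms. C6-C9 drops to a single bond, and C7-C1 drops to a single bond. C6-C7 rises to a double bond. No bond breaks outright.

From the structures one would expect a ring closure in which the two ends turn toward each other in a single motion. The forecaster reasoned that one new bond and no broken bond leave no place for an intermediate, so it expected a path in one stage. The forecaster argued that the amino groups stabilise the open chain through conjugation, and that this support should vanish once they stand on saturated ring carbons. It reasoned that the closure should therefore cost energy, so the transition state should look like the product and come late. For the height, the forecaster thought that the amino groups would ease the saddle point against the ring but should do less against the stabilised open chain. It expected a barrier somewhat under that of the unsubstituted closure.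

Two conventions come before the path itself: energies are given in electronic energy at B3LYP-D3(BJ)/def2-SVP in the gas phase, unless something else is named, and a barrier is counted from the minimum at the reactant end of the path, and bond orders are Wiberg bond orders in the IAO basis. On the number of stages: the blind forecast that the path would run in one stage holds: the path has a single stage.

The quantity to watch along the path is the contact between the two amino-bearing ends. At the top of the profile the calculation gives this state of the contact: 66% into the stretch of the path in which the bonds change, the electronic energy at B3LYP-D3(BJ)/def2-SVP in the gas phase stands at 40.5 kcal/mol above the minimum at the reactant end of the path; C1-C9 is 2.17 Å long (bond order 0.47). On the position of the saddle point: the blind forecast that the transition state would be late does not hold: judged by how far the bond changes have come, the transition state is central. The climb comes out as a barrier of 40.5 kcal/mol in electronic energy above the minimum at the reactant end of the path at B3LYP-D3(BJ)/def2-SVP in the gas phase. A single-point energy on the same geometry gives a barrier of 41.9 kcal/mol in electronic energy above the minimum at the reactant end of the path at ωB97M-V/def2-TZVP//B3LYP-D3(BJ)/def2-SVP in the gas phase. On the height: the blind forecast of 36.0 kcal/mol for the barrier in electronic energy above the minimum at the reactant end of the path at B3LYP-D3(BJ)/def2-SVP in the gas phase came out 4.5 kcal/mol too low.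

What remains is the product end, where the ring has to settle and the question is where the energy and the new bond stand. The calculation places the end of the bond changes as follows: 99% into the stretch of the path in which the bonds change, the electronic energy at B3LYP-D3(BJ)/def2-SVP in the gas phase stands at 23.5 kcal/mol above the minimum at the reactant end of the path; C1-C9 is 1.67 Å long (bond order 0.87).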